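How far along its path does the saddle point of this step lie, and where does that place the step among others of its class?

At the reactant end of the path, before any bond has started to change, there is one open chain of ten carbons, and the whole step is drawn as `C(CC[CH:8]=[CH2:9])C/[CH:1]=[CH:5]/[CH:3]=[CH2:4]>>C1CC[C@H:8]2[C@H:1](C1)[CH:5]=[CH:3][CH2:4][CH2:9]2`. As drawn, from left to right, this step is an intramolecular Diels-Alder reaction.

The chain has three carbon-carbon double bonds. Reading along it, C4 is a terminal methylene carbon, double-bonded to C3; C3 is singly bonded to C5; and C5 is double-bonded to C1, so these four carbons make up a conjugated diene. C1 bears one hydrogen and a tether of four methylene groups in an unbranched row, and that tether ends at C8. C8 bears one hydrogen and is double-bonded to C9, another terminal methylene carbon, so the other end of the chain is an alkene with a single substituent.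

The reacting atoms bear little beyond hydrogen. C3 and C5, the inner carbons of the diene, each carry one hydrogen. C4 and C9 each carry two hydrogens and nothing else. C1 and C8 are the two reacting atoms with a carbon substituent, and that substituent is the tether in both cases. The molecule has no heteroatom and no further group anywhere.

Two bonds form: C4-C9 joins the two methylene ends, and C1-C8 joins the two carbons that bear the tether. In the same step C3-C5 rises to a double bond, C4-C3 drops to a single bond, C5-C1 drops to a single bond, and C9-C8 drops to a single bond. No bond breaks outright, and none of the bonds within the tether changes.

The product is `[CH:3]1=[CH:5][C@H:1]2CCCC[C@@H:8]2[CH2:9][CH2:4]1`. Its new ring runs through C1, C5, C3, C4, C9 and C8 and has six members. The tether and C1-C8 close another six-membered ring, so the product consists of two six-membered rings fused at C1-C8. Its one remaining double bond lies between C3 and C5, and C1 and C8, each with one hydrogen, are the two stereocentres of the drawn product.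

A bond's progress is the share made of its change in Wiberg bond order from end to end of the path; the energies, electronic, in the gas phase, at B3LYP-D3(BJ)/def2-SVP, count from the minimum at the reactant end of the path. 16.8 kcal/mol is the barrier, -46.0 kcal/mol the reaction energy. At the saddle point C4-C9 measures 2.25 Å (bond order 0.36) and C1-C8 measures 2.32 Å (bond order 0.31). On the mean the two forming bonds have come 34% of their way at the saddle point; the 166 steps of its class computed alike show a median of 35%, eight of ten between 33% and 38%: this step lies at the lower edge of that span, within a point of its end. These steps split at their median reaction energy, -36.3 kcal/mol: the more downhill half has its saddle points at a median of 34%, the other half at 37%: in this class the bonds have come less far at the saddle points of the more downhill steps; this step is of the more downhill half. Three classes computed alike, in the order of their median reaction energies, each with that median and with the median of how far the bonds have come at its saddle points: this step's own class, 166 steps: -36.3 kcal/mol, 35%; 165 steps of the kind a hetero-Diels-Alder reaction of a heterodiene with an alkene: -29.0 kcal/mol, 35%; 44 steps of the kind a loss of carbon dioxide from a 1,3,4-oxathiazol-2-one to a nitrile sulfide: +8.6 kcal/mol, 62%. A next step of this step's class has 3 points to allow for around the class's median: eight of ten or more of its steps keep within that; less far the more downhill that next step is.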